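Start with the drawing. The step in front of me is `[H]/N=[C:1](\C)[O:6][CH:7](C)[OH:9]>>C[CH:7]=[O:6].[H]/N=[C:1](\C)[OH:9]`. C1 carries a methyl group, O6 and a double bond to a nitrogen that bears one hydrogen. O6 links C1 to C7. C7 carries a methyl group, a hydrogen, O6 and O9. O9 is a hydroxyl oxygen. That gives C7 two oxygens and C1 one.

Now the right-hand side. Two molecules stand there, `C[CH:7]=[O:6]` and `[H]/N=[C:1](\C)[OH:9]`. O6 stays on C7. O9 has moved to C1 and keeps its hydrogen. I write the changes down one by one. C1-O9 forms. C1-O6 breaks. C7-O9 breaks. C7-O6 rises to a double bond. That makes one bond formed, two broken and one changed in order. The four atoms C1, O6, C7 and O9 form a ring of four atoms at the transition state. That much comes from the structures, and I commit to it.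

The drawing leaves several things open. Where on the path does the transition state lie? How high is it? Do the bonds change together or one after the other? Does anything stop on the way between the two ends? I take these in turn and walk the path from the reactant end.

I need two conventions before any numbers. Energies are given in electronic energy at B3LYP-D3(BJ)/def2-SVP in the gas phase, unless something else is named, and a barrier is counted from the minimum at the reactant end of the path. Alongside that, charges are IAO charges and bond orders are Wiberg bond orders in the IAO basis.

Now the atoms. I look at the gap between C1 and O9 and at the two bonds that have to go. At 1% of the stretch of the path in which the bonds change the electronic energy at B3LYP-D3(BJ)/def2-SVP in the gas phase is 18.0 kcal/mol above the minimum at the reactant end of the path, with C1-O9 at 2.40 Å (bond order 0.02), C1-O6 at 1.38 Å (0.99), C7-O9 at 1.39 Å (1.01).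

Next, the top of the climb. Where is it? The transition state lies at 55% of the stretch of the path in which the bonds change, and judged by how far the bond changes have come, the transition state is central. How high does it stand? The climb comes out as a barrier in electronic energy above the minimum at the reactant end of the path at B3LYP-D3(BJ)/def2-SVP in the gas phase that comes to 69.5 kcal/mol. Beside it stands a barrier in electronic energy above the minimum at the reactant end of the path at ωB97M-V/def2-TZVP//B3LYP-D3(BJ)/def2-SVP in the gas phase that comes to 68.6 kcal/mol. I note both and move on.

Now the question of order. I go through the three bonds one at a time and give each its own mark. For the new bond, C1-O9 reaches half of its change at 54% of the stretch of the path in which the bonds change. For the bond between C1 and O6, C1-O6 reaches half of its change at 47% of that stretch. For the bond between C7 and O9, C7-O9 reaches half of its change at 64% of that stretch. I leave those three marks as they stand.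

Does an intermediate sit anywhere on the way? The path runs in one stage. That question is closed.

One more look at the atoms, on the far side of the top. I check the same three bonds again. At 76% of the stretch of the path in which the bonds change the electronic energy at B3LYP-D3(BJ)/def2-SVP in the gas phase is 53.4 kcal/mol above the minimum at the reactant end of the path, with C1-O9 at 1.49 Å (bond order 0.85), C1-O6 at 2.06 Å (0.11), C7-O9 at 1.84 Å (0.30). At 76% of that stretch the path is not yet at its end: the energy there lies 41.7 kcal/mol above the minimum at the product end of the path. The whole step carries an 11.7 kcal/mol reaction energy in electronic energy between the minima at the two ends of the path at B3LYP-D3(BJ)/def2-SVP in the gas phase.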